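`O=[S@@:2]1[O:5][CH2:6][CH:3]=[CH:1][C@H:4]1C1CC1`

I start with the ring. Six atoms make it up: S2, O5, C6, C3, C1 and C4. I walk round it once. S2 bears an oxygen outside the ring and is bonded to O5 and to C4. O5 is bonded to C6, a methylene carbon. C6 is bonded to C3. C3 and C1 share the one carbon-carbon double bond of the ring. C1 is bonded to C4. C4 carries the cyclopropyl group and closes the ring back to S2. S2 and C4 are both stereocentres as drawn.

Now the reaction as drawn: `O=[S@@:2]1[O:5][CH2:6][CH:3]=[CH:1][C@H:4]1C1CC1>>O=[S:2]=[O:5].C1CC1/[CH:4]=[CH:1]/[CH:3]=[CH2:6]`.

As drawn, from left to right, this step is a retro-hetero-Diels-Alder loss of sulfur dioxide from a sultine to a diene.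

I read off what has to change. C4-S2 breaks. C6-O5 breaks. Those two breaks open the ring and split it into two molecules. S2 and O5 leave with the outer oxygen as sulfur dioxide. C4, C1, C3 and C6 stay in one chain, the diene, with the cyclopropyl group on C4. O5-S2 rises to a double bond. C4-C1 rises to a double bond, drawn trans. C3-C6 rises to a double bond. C1-C3 drops to a single bond. Every bond of the diene joins atoms that were already bonded in the ring. I commit to that count and move on to the path.

I need a scale for it. Energies are given in electronic energy at B3LYP-D3(BJ)/def2-SVP in the gas phase, unless something else is named, and a barrier is counted from the minimum at the reactant end of the path. Also, the charges are IAO charges and the bond orders are of Wiberg's kind, in the IAO basis.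

I fix my eyes on C4-S2 and C6-O5. At 25% of the stretch of the path in which the bonds change the electronic energy at B3LYP-D3(BJ)/def2-SVP in the gas phase is 8.9 kcal/mol above the minimum at the reactant end of the path, with C4-S2 at 2.29 Å (bond order 0.55), C6-O5 at 1.56 Å (0.82).

Now I go to the top of the path. Where does the transition state lie? The transition state lies at 46% of the stretch of the path in which the bonds change.

How far have the bond changes come there? Judged by how far the bond changes have come at the transition state, 53% on average (under 40% early, over 60% late), the transition state is central; the per cent of the stretch says where it lies on the way, which is another measure.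

How high is the barrier? The calculation finds a barrier in electronic energy above the minimum at the reactant end of the path at B3LYP-D3(BJ)/def2-SVP in the gas phase that comes to 16.3 kcal/mol, and beside it stands a barrier in electronic energy above the minimum at the reactant end of the path at ωB97M-V/def2-TZVP//B3LYP-D3(BJ)/def2-SVP in the gas phase that comes to 24.0 kcal/mol.

The path has a single stage.

I go on past the top. Again I watch C4-S2 and C6-O5. At 74% of the stretch of the path in which the bonds change the electronic energy at B3LYP-D3(BJ)/def2-SVP in the gas phase is 10.4 kcal/mol above the minimum at the reactant end of the path, with C4-S2 at 2.58 Å (bond order 0.16), C6-O5 at 2.31 Å (0.13).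

The point at 74% of that stretch is not the path's end: its energy stands 6.7 kcal/mol above the minimum at the product end of the path. The step has a 3.7 kcal/mol reaction energy in electronic energy between the minima at the two ends of the path at B3LYP-D3(BJ)/def2-SVP in the gas phase.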